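Take the bonds that must change in `Fc1cccc(C(c2cccc(F)c2)[S@@H+:3][SiH2-:8])c1>>Fc1cccc(C(c2cccc(F)c2)[S:3][SiH3:8])c1`: Si8-H3 forms and S3-H3 breaks. The step drawn here, read from left to right, is a shift of a hydrogen from sulfur to silicon in the Lewis adduct of a silylene with a single thiol molecule, the second half of the insertion into the S-H bond, computed in the gas phase. What sits around these atoms? S3 carries a carbon with two fluorophenyl rings, and Si8 carries two further hydrogens. S3 and Si8 are bonded on both sides of the arrow, with a formal plus on S3 and a formal minus on Si8 in the reactant, and neither formal charge remains in the product. You are following one atom, H3, from one end of that bond to the other. Three questions, then. Where does H3 stand at the transition state? How far has each bond come? And where does the charge go?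

You begin with S3-H3 at 1.35 Å at the reactant end of the path and finish with Si8-H3 at 1.49 Å at the product end of the path. Between them lies the transition state, so what do you see there? The optimised structure has Si8-H3 at 1.68 Å and S3-H3 at 1.59 Å at the transition state, and it shows a single imaginary frequency of 829i cm-1.

Before you compare bonds, a word on conventions: the charges are IAO charges and the bond orders are of Wiberg's kind, in the IAO basis, at B3LYP-D3(BJ)/def2-SVP. How far has each bond come? Si8-H3 has made 54% of its change in bond order at the transition state, and S3-H3 has made 53% of its change in bond order. Si8-H3 and S3-H3 are about equally far along at the transition state. The transition state is central, and the path runs in one stage.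

Now the charge on S3 and Si8. You begin with Si8 with a charge of -0.07 e at the reactant end of the path and S3 with a charge of 0.21 e. Look again and you find Si8 with a charge of 0.16 e at the transition state and S3 with a charge of -0.02 e.

Now the energy. Unless something else is named, an energy here is an electronic energy at ωB97M-V/def2-TZVP on geometries from B3LYP-D3(BJ)/def2-SVP in the gas phase and a barrier is counted from the reactant at its lowest located minimum. How high is the climb? The calculation gives a barrier of 17.9 kcal/mol at ωB97M-V/def2-TZVP//B3LYP-D3(BJ)/def2-SVP in the gas phase, in electronic energy, above the reactant at its lowest located minimum. And where does the step end? It ends with a -46.9 kcal/mol reaction energy at ωB97M-V/def2-TZVP//B3LYP-D3(BJ)/def2-SVP in the gas phase, in electronic energy, between the reactant and the product, each at its lowest located minimum.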